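`C[C:9]([CH3:1])=[CH:3]/[CH:2]=[N:8]/c1ccccc1F>>C[C:9](=[CH2:1])/[CH:3]=[CH:2]\[NH:8]c1ccccc1F`

`C[C:9]([CH3:1])=[CH:3]/[CH:2]=[N:8]/C1CC1>>C[C:9](=[CH2:1])/[CH:3]=[CH:2]\[NH:8]C1CC1`

Taken from left to right as drawn, the one reaction is a [1,5] sigmatropic shift of hydrogen from a methyl group, cis to the imine carbon and facing the lone pair of nitrogen, to the nitrogen of a 1-azadiene, giving a dienamine and so is the other.

The 2-fluorophenyl member and the cyclopropyl member share one reacting framework, and the labels run alike in the two. On the left-hand side of each stands an imine: N8 is doubly bonded to C2, C2 is joined to C3, C3 is doubly bonded to C9, and C9 bears two methyl groups, of which the one labelled C1 carries H1. On the right-hand side of each stands the dienamine, with the former H1 on N8 and a methylene end at C1. The right-hand side has one new bond, H1-N8, and the H1-C1 bond is gone. C1-C9 and C3-C2, single bonds on the left-hand side, are double bonds on the right-hand side; C9-C3 and C2-N8, double bonds on the left-hand side, are single bonds on the right-hand side. The one group that is changed stands on N8: a 2-fluorophenyl group in the 2-fluorophenyl member, a cyclopropyl group in the cyclopropyl member. On each side of each reaction that group is bonded directly to N8, an atom whose bonds change. The fluorine of the 2-fluorophenyl member sits on the ring carbon next to the one bonded to N8.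

The four reaction energies are electronic energies, computed for the gas phase; a difference of 1.0 kcal/mol or less is too close to call; above that, the lower reaction energy is the more negative or less positive one; the same structures, those optimised at B3LYP-D3(BJ)/def2-SVP, are used at both levels; both reaction energies are defined alike: the difference between the reactant and the product, each at its lowest located minimum, with the left-hand side subtracted.

At B3LYP-D3(BJ)/def2-SVP the reaction energy of the 2-fluorophenyl member is 1.3 kcal/mol and that of the cyclopropyl member 6.0 kcal/mol: the 2-fluorophenyl member is lower in reaction energy by 4.7 kcal/mol.

The reaction energies at B3LYP-D3(BJ)/def2-TZVP are 2.7 kcal/mol (the 2-fluorophenyl member) and 6.5 kcal/mol (the cyclopropyl member); the difference comes to 3.8 kcal/mol, and the lower value belongs to the 2-fluorophenyl member.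

Subtracting the 2-fluorophenyl member's reaction energy from the cyclopropyl member's gives the energy of a formal exchange: the cyclopropyl member's reaction forwards, the 2-fluorophenyl member's backwards.

As the level changes, the 2-fluorophenyl member's reaction energy shifts by +1.4 kcal/mol, the cyclopropyl member's by +0.5 kcal/mol; that takes the difference from +4.7 kcal/mol to +3.8 kcal/mol: a change of 0.9 kcal/mol.

From 46 reactions of this class 57 pairs were formed and counted: by size, reaction energies shift by 0.3 kcal/mol in the median and differences change by 0.2 kcal/mol; eight in ten differences change by no more than 0.8 kcal/mol; ranking is possible at B3LYP-D3(BJ)/def2-SVP for 50 pairs: at B3LYP-D3(BJ)/def2-TZVP the ranking comes out the same in 46, opposite in none, too close to call in 4; this pair was itself counted.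

Given a further pair from this class, take the difference as it stands at B3LYP-D3(BJ)/def2-SVP and use that value at B3LYP-D3(BJ)/def2-TZVP: eight pairs out of ten stay within 0.8 kcal/mol; the lower member stays the lower in 46 of 50 pairs that can be ranked; the 0.2 kcal/mol of a difference compares with 0.3 kcal/mol for a reaction energy on its own: larger, though not double; what is measured is the change of level, not the error of either level.

Held against that rule, this pair's difference changes by 0.9 kcal/mol, outside the rule's 0.8 kcal/mol; the ranking is the same both times: the 2-fluorophenyl member lies lower at B3LYP-D3(BJ)/def2-SVP and at B3LYP-D3(BJ)/def2-TZVP.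

How often such an estimate holds was counted on some computed cases of the class; for further cases it may hold less often.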